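We begin at the reactant end of the path, with the two molecules as drawn, and we write the whole step on the board: `C1C[N+:6]([O-:3])=[CH:9]C1.CCOC[C:2]#[CH:1]>>CCOC[C:2]1=[CH:1][C@H:9]2CCC[N:6]2[O:3]1`.

The step drawn here, read from left to right, is a 1,3-dipolar cycloaddition of a nitrone to an alkyne.

Let us read the left side slowly. The molecule with the ring has five ring atoms: N6, C9 and three methylene groups. N6 carries a formal positive charge, is joined to C9 by a double bond, and bears O3, which carries a formal negative charge. That gives us a chain of three atoms, O3, N6 and C9, with O3 and C9 at its two ends.

The second molecule is an open chain with a triple bond at its end. C1 is the terminal carbon and carries one hydrogen. C2 is the inner carbon of the triple bond and carries a methylene group, which leads through an oxygen atom to an ethyl group.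

Now the right side. Two bonds form: C9-C1 and O3-C2. The product has a new five-membered ring, and this ring shares the bond between N6 and C9 with the old ring. C9-N6 drops to a single bond. C1-C2, triple on the left, stands double on the right, and C1 keeps its hydrogen. O3-N6 is drawn as a single line on both sides of the arrow, and in the product neither O3 nor N6 carries a formal charge. The side chain stays on C2, now right next to O3.

Two conventions go up on the board. Unless the sentence names something else, read every energy as electronic energy at B3LYP-D3(BJ)/def2-SVP in the gas phase and every barrier as measured from the complex of the two partners. Also, charges are IAO charges and bond orders are Wiberg bond orders in the IAO basis.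

Take the two pairs of atoms that have to bond, C9 with C1 and O3 with C2: at 2% of the stretch of the path in which the bonds change, the electronic energy at B3LYP-D3(BJ)/def2-SVP in the gas phase is 5.5 kcal/mol above the complex of the two partners, with C9-C1 at 2.64 Å (bond order 0.06), O3-C2 at 2.55 Å (0.06).

Where does the transition state lie on this stretch? The transition state comes at 41% of the stretch of the path in which the bonds change.

How far have the two forming bonds come there, judged by bond order? The two forming bonds have made 32% of their change in bond order at the transition state, on average: by that measure (under 40% early, over 60% late) it is early; where it lies on the way, in per cent of the stretch, is another measure.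

How high does this saddle point stand? The calculation gives a barrier of 13.5 kcal/mol at B3LYP-D3(BJ)/def2-SVP in the gas phase, in electronic energy, above the complex of the two partners. Beside it we write a barrier of 16.7 kcal/mol at ωB97M-V/def2-TZVP//B3LYP-D3(BJ)/def2-SVP in the gas phase, in electronic energy, above the complex of the two partners.

The path runs in one stage.

Past the saddle point, we look again at C9-C1 and O3-C2: at 97% of the stretch of the path in which the bonds change, the electronic energy at B3LYP-D3(BJ)/def2-SVP in the gas phase is 28.7 kcal/mol below the complex of the two partners, with C9-C1 at 1.57 Å (bond order 0.97), O3-C2 at 1.46 Å (0.97).

At 97% of that stretch the path is not yet at its end: the energy there lies 15.4 kcal/mol above the minimum at the product end of the path.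

The step as drawn comes with a -44.1 kcal/mol reaction energy at B3LYP-D3(BJ)/def2-SVP in the gas phase, in electronic energy, between the minima at the two ends of the path.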